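`COC(=O)[N-:8]/[N+:1](C)=[N:5]/C.C[Se][CH:7]=[CH2:2]>>COC(=O)[N:8]1[N:1](C)[N:5](C)[CH2:2][C@H:7]1[Se]C`

`COC(=O)[N-:8]/[N+:1](C)=[N:5]/C.COC(=O)[CH:7]=[CH2:2]>>COC(=O)[N:8]1[N:1](C)[N:5](C)[CH2:2][C@@H:7]1C(=O)OC`

Each of the two reactions drawn here, read from left to right, is a 1,3-dipolar cycloaddition of an azimine to an alkene.

A single group separates the two reactions: on C7 of the alkene, the methylseleno member carries a methylseleno group, bound through selenium, and the methoxycarbonyl member carries an ester group, the methoxycarbonyl group, bound through its carbonyl carbon. The azimine is the same molecule in both members, an open chain of three nitrogen atoms. Its middle atom, N1, bears a methyl group and a formal positive charge. The terminal atom N5 bears a methyl group and is drawn with a double bond to N1. The other terminal atom, N8, bears a formal negative charge and a methoxycarbonyl group of its own, which stands unchanged in both products. In each alkene, the double bond C2-C7 ends at C2 in an unsubstituted methylene carbon. Two bonds form in each member: N5-C2 and N8-C7. No bond is drawn as breaking. N5-N1 drops to a single bond, and C2-C7 drops to a single bond. The varied group stands directly on C7, an atom that gains a bond in the reaction. Each product is a saturated five-membered ring of three nitrogen atoms and two carbon atoms, in the sequence N8, N1, N5, C2, C7. Methyl groups remain on N1 and N5, and C7 is a stereocentre that keeps the varied group.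

One set of geometries, from B3LYP-D3(BJ)/def2-SVP, serves both kinds of energy, and the harmonic frequencies come from there too; two barriers that lie 1.0 kcal/mol or less apart count as too close to call; for either member a barrier is the height above the separated molecules; every barrier below is computed at B3LYP-D3(BJ)/def2-SVP in the gas phase; to get the zero-point-corrected energy, the harmonic vibrations' zero-point energy is added to the electronic energy. Each member's transition state is the exo one; the endo paths are not compared here.

The methylseleno member's barrier stands at 5.8 kcal/mol and the methoxycarbonyl member's at 3.1 kcal/mol in electronic energy: the methoxycarbonyl member has the lower one, by 2.7 kcal/mol.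

For the methylseleno member the barrier in the zero-point-corrected energy is 6.9 kcal/mol, for the methoxycarbonyl member it is 4.4 kcal/mol; the gap is 2.5 kcal/mol, and the lower barrier is the methoxycarbonyl member's.

With the change of the kind of energy the methylseleno member's barrier moves by +1.1 kcal/mol and the methoxycarbonyl member's by +1.3 kcal/mol; with its sign, as the methoxycarbonyl member's barrier less the methylseleno member's, the gap reads -2.7 kcal/mol and then -2.5 kcal/mol: a move of 0.2 kcal/mol.

Across 189 counted pairs of 162 reactions in this class, barriers move by 1.7 kcal/mol in the median, gaps by 0.2 kcal/mol, each taken without its sign; in eight of ten pairs the gap moves by 0.4 kcal/mol at most; of the 117 pairs whose gap is called in electronic energy, the order is kept in the zero-point-corrected energy by 112, turned round by none and too close to call for 5; the count holds this pair too.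

For a further pair of this class, the gap in the zero-point-corrected energy is estimated as the gap in electronic energy, plus or minus 0.4 kcal/mol in eight cases of ten; a single barrier is another matter: its median move, 1.7 kcal/mol, is at least twice the gap's, 0.2 kcal/mol; these numbers leave aside how near the harmonic treatment comes to the truth.

With 0.2 kcal/mol, the move of this pair's gap lies within the 0.4 kcal/mol that eight of ten keep; the pair's order holds: the methoxycarbonyl member has the lower barrier in electronic energy and in the zero-point-corrected energy.

How often such an estimate holds was counted on some computed cases of the class; for further cases it may hold less often.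

Outside that comparison, on the same geometries, the more reliable ωB97M-V/def2-TZVP gives electronic barriers of 13.6 kcal/mol for the methylseleno member and 10.7 kcal/mol for the methoxycarbonyl member.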